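Start with the ring of six atoms in which the bonds change, and read it off the reaction as drawn: `C1CO[B:7]([CH2:9][C:8]#[CH:4])O1.CC(C)(Cl)[CH:5]=[O:2]>>CC(C)(Cl)[C@@H:5]([CH:4]=[C:8]=[CH2:9])[O:2][B:7]1OCCO1`. Go round it with me. B7 holds C9, C9 is joined to C8, C8 is tied to C4 by the triple bond, and the ring closes through C5, the carbonyl carbon, and its oxygen O2, back to B7.

The step drawn here, read from left to right, is a propargylboration of an aldehyde, in which the far end of the triple bond takes the carbonyl carbon over a ring of six.

What does the drawing ask of this ring? Two bonds form, C4-C5 and B7-O2, and one breaks, C9-B7. You can read the rest of the ring from the right side of the arrow: O2-C5 is a single bond, C8-C9 is a double bond, and C4-C8 is a double bond where the left side has a triple bond. The chlorine stays on its carbon, and the five-membered ring on boron stays whole. So two things are open for you: where the transition state lies, and in what order the bonds change.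

Two conventions come next. Here the level is B3LYP-D3(BJ)/def2-SVP in the gas phase, energies are told in electronic energy and a barrier is measured from the complex of the two partners, save where something else is named. By bond order is meant the Wiberg bond order in the IAO basis.

Now walk the path from the reactant end. Keep your eye on C4-C5, B7-O2 and C9-B7. In the calculation, 2% into the stretch of the path in which the bonds change, the electronic energy at B3LYP-D3(BJ)/def2-SVP in the gas phase stands at 8.5 kcal/mol above the complex of the two partners; C4-C5 is 2.87 Å long (bond order 0.03), B7-O2 is 2.25 Å long (0.14), C9-B7 is 1.60 Å long (0.92).

Where does the transition state lie? The transition state is reached at 52% of the stretch of the path in which the bonds change. How high does it stand? The calculation gives a 14.9 kcal/mol barrier above the complex of the two partners, in electronic energy at B3LYP-D3(BJ)/def2-SVP in the gas phase. Beside it stands a 17.1 kcal/mol barrier above the complex of the two partners, in electronic energy at ωB97M-V/def2-TZVP//B3LYP-D3(BJ)/def2-SVP in the gas phase. Is that early or late? Early or late is judged here by the bond orders: on average the three forming and breaking bonds have come 35% of their way at the transition state (early under 40%, late over 60%), which makes it early; the place on the way, in per cent of the stretch, is a second measure. And B7-O2, how does it stand against the other two bonds there? At the transition state, C4-C5 is less advanced than B7-O2, and B7-O2 is further along than C9-B7 at the transition state.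

Now the order. Do B7-O2 and C9-B7 change together or one after the other? Along the path C9-B7 lags behind B7-O2. Take each bond in turn on the path: B7-O2 has made half of its change by 42% of the stretch of the path in which the bonds change, C9-B7 has made half of its change by 71% of that stretch, and C4-C5 has made half of its change by 65% of that stretch. Seen as a whole, along the path the bonds change in one stage.

Look once more at C9-B7, then at C4-C5 and B7-O2. Then, 98% into the stretch of the path in which the bonds change, the electronic energy at B3LYP-D3(BJ)/def2-SVP in the gas phase stands at 17.0 kcal/mol below the complex of the two partners; C4-C5 is 1.54 Å long (bond order 0.94), B7-O2 is 1.36 Å long (1.11), C9-B7 is 2.40 Å long (0.11).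

The point at 98% of that stretch is not the path's end: its energy stands 17.2 kcal/mol above the minimum at the product end of the path. For the step as drawn you get a -34.2 kcal/mol reaction energy between the minima at the two ends of the path, in electronic energy at B3LYP-D3(BJ)/def2-SVP in the gas phase.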